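`C[CH:4](C)O.[CH-:1]=[N+:8]=[CH2:9]`

Which bonds have to be made and broken? C1-H4 and C4-C1 have to be made and C4-H4 has to be broken in `C[CH:4](C)O.[CH-:1]=[N+:8]=[CH2:9]>>C[C:4](C)(O)[CH2:1][N:8]=[CH2:9]`.

A carbon-carbon bond forms, a carbon-hydrogen bond forms, a carbon-hydrogen bond breaks and a carbon-nitrogen double bond becomes a single bond: this pattern the step shares with the other members of its class, steps that start from two molecules, all from a public data set, all recomputed at one level. The class takes in which changing bonds share an atom and leaves out all else in a structure; in size the members go up to 10 non-hydrogen atoms.

What are the two molecules? The first, `C[CH:4](C)O`, is isopropanol: its central carbon C4 carries two methyl groups, a hydroxyl group and H4. The second, `[CH-:1]=[N+:8]=[CH2:9]`, is an open chain of three heavy atoms, C1, N8 and C9, with N8 in the middle and a double bond to each neighbour. C1 bears one hydrogen and the formal negative charge, N8 bears the formal positive charge, and C9 is a methylene end.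

What changes at the reacting atoms? C4-H4 breaks and C1-H4 forms, which passes H4 from C4 to C1. In the same step C4-C1 forms, and C1-N8 drops to a single bond. C1 is the atom where both new bonds meet. At the saddle point C1, H4 and C4 form a ring of three atoms, and N8 and C9 lie outside it.

What is new in the product? In `[CH2:9]=[N:8][CH2:1][C:4](C)(C)O`, C4 bears C1 in the place of H4, C1 bears two hydrogens, the former H4 among them, and neither C1 nor N8 carries a formal charge.

One level throughout, B3LYP-D3(BJ)/def2-SVP, geometries and harmonic frequencies included; 298.15 K, ideal gases at 1 atm each; in this class two molecules meet at the saddle point; each barrier is taken from the separated molecules. Three terms lead from the electronic barrier to the free energy of activation: zero-point energy, thermal enthalpy, and minus the temperature times the entropy, each as a change. In free energy the barrier of this step reads 31.4 kcal/mol, in electronic energy 20.5 kcal/mol: they differ by the correction, +10.9 kcal/mol. The entropy term alone comes to +12.2 kcal/mol: at the saddle point two molecules move as one unit, and free motion has turned into vibration.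

38 steps counted for the class: a median correction of +9.3 kcal/mol, four in five between +7.8 kcal/mol and +10.6 kcal/mol; this step's correction lies over that range. With 9.3 kcal/mol added, the electronic barrier met the barrier in free energy within 1.5 kcal/mol in at least four of five counted steps; the same serves for a further step of the class. This step's own sum, 29.8 kcal/mol, misses the computed 31.4 kcal/mol by 1.6 kcal/mol: outside the margin.

How often such an estimate holds was counted on some computed cases of the class; for further cases it may hold less often.

This step's electronic barrier is better taken from ωB97M-V/def2-TZVP, which on the same geometries gives 29.1 kcal/mol.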